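Groups at the reacting atoms, as drawn in `C1CC1[N+:6](=[CH2:9])[O-:1].CN(C)C(=O)[C:8]#[N:5]>>CN(C)C(=O)[C:8]1=[N:5][CH2:9][N:6](C2CC2)[O:1]1`: N6 carries a cyclopropyl ring, C9 is a methylene end with two hydrogens, O1 is bonded to N6 alone, and C8 carries the carbonyl carbon of the dimethylamide group. The step drawn here, read from left to right, is a 1,3-dipolar cycloaddition of a nitrone to a nitrile.

Left side, molecule one: `[CH2:9]=[N+:6]([O-:1])C1CC1`, the nitrone, with C9 double-bonded to N6, a formal plus charge on N6 and a formal minus charge on O1. Molecule two: `CN(C)C(=O)[C:8]#[N:5]`, the nitrile, with C8 triple-bonded to a terminal N5. Right side, one molecule: `CN(C)C(=O)C1=NCN(C2CC2)O1`. It has a five-membered ring made of one oxygen, two nitrogens and two carbons.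

Two new bonds to note: C9-N5 forms and O1-C8 forms. C9-N6 drops to a single bond. N5-C8 drops from a triple to a double bond. Both formal charges are gone as well. In the product, C9 is a methylene between N5 and N6, C8 sits between O1 and N5, and N6 has three single bonds, to C9, to O1 and to the cyclopropyl ring.

A reaction energy is the difference between the separate, relaxed molecules of the two sides; all energies are electronic energies in the gas phase; both levels are run on one set of geometries, from B3LYP-D3(BJ)/def2-SVP. This step's reaction energy reads -21.0 kcal/mol at B3LYP/def2-SVP and -25.9 kcal/mol at B3LYP-D3(BJ)/def2-SVP; the shift is -4.9 kcal/mol. Within the class, over 67 counted steps, the same change of level shifts the reaction energy by -5.8 kcal/mol in the median, by -6.9 kcal/mol to -4.8 kcal/mol in eight of ten; this step is among those counted and lies inside that span. With a further step of this class in hand, take 5.8 kcal/mol off its reaction energy at B3LYP/def2-SVP to estimate the one at B3LYP-D3(BJ)/def2-SVP; 1.1 kcal/mol is the margin, that span's farthest reach from its median; what the margin covers is the shift's spread among the counted steps, not the error of either level. For this step the rule yields -21.0 kcal/mol less 5.8 kcal/mol, that is -26.8 kcal/mol; the value computed at B3LYP-D3(BJ)/def2-SVP is -25.9 kcal/mol, 0.9 kcal/mol away, inside the margin.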